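For the reaction `C=[CH2:2].C=C[NH:1][CH:3]=O>>C=[CH:2][CH:3]=O.C=C[NH2:1]`, which bonds change between the named atoms, and how far and which way is the barrier of this step corrected?

The ring of atoms in which the bonds change has four members at the saddle point: C2, H2, N1 and C3. The steps of one class all share one pattern of changing bonds between the same elements; in this step a carbon-carbon bond forms, a hydrogen-nitrogen bond forms, a carbon-hydrogen bond breaks and a carbon-nitrogen bond breaks; the members are steps that start from two molecules, taken from a public data set and computed anew. The class takes in which changing bonds share an atom and leaves out all else in a structure; in size the members go up to 10 non-hydrogen atoms.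

The first reactant, `C=[CH2:2]`, is ethene. Its carbon C2 carries H2 and one further hydrogen, and a double bond joins C2 to a methylene end. The second reactant, `C=C[NH:1][CH:3]=O`, is a formamide with a vinyl group on nitrogen. Its N1 bears that vinyl group, one hydrogen and the formyl carbon C3, and C3 bears one hydrogen and a doubly bonded oxygen. Ethene contributes the C2-H2 bond, which breaks, and the amide contributes the N1-C3 bond, which breaks as well. H2 forms a new bond to N1, and C3 forms a new bond to C2. The products are propenal, `C=[CH:2][CH:3]=O`, where C2 now bears the formyl carbon C3 in the position H2 held, and vinylamine, `C=C[NH2:1]`, where N1 now bears two hydrogens and the vinyl group.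

One level throughout, B3LYP-D3(BJ)/def2-SVP, gas phase, geometries and harmonic frequencies included; in this class two molecules meet at the saddle point; each barrier is taken from the separated molecules. No vibration is ever at rest; what all of them keep at absolute zero is the zero-point energy, and its change enters the barrier. A correction of -2.4 kcal/mol leads from this step's barrier of 73.3 kcal/mol in electronic energy to 70.9 kcal/mol with zero-point energy. Over 130 counted steps of the class: a median correction of -1.6 kcal/mol, -2.6 kcal/mol to -0.4 kcal/mol for four in five; this step's correction lies inside that range. The rule to carry over: electronic barrier less 1.6 kcal/mol gives the barrier with zero-point energy, within 1.2 kcal/mol for at least four in five counted steps. Here: 73.3 kcal/mol less 1.6 kcal/mol leaves 71.7 kcal/mol, against 70.9 kcal/mol computed: 0.8 kcal/mol apart, inside the margin.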